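How high is the barrier of this step, and how close can somebody come who has only the structures to go on?

Let us begin with what the forecaster could see, and what it could not. It had the structures, the bonds that change, the level and the medium, and it saw no number of the calculation. You have the same drawing here: `c1(ccc(cc1)C(C)=C)C(=C)[C@H]1[C@@H]([C@H]([N:3](CCC[CH2:8][Br:5])C1)C(=O)O)CC(=O)O>>c1c(ccc(C(=C)C)c1)C(=C)[C@H]1[C@@H]([C@@H](C(O)=O)[N+:3]2(C1)CCC[CH2:8]2)CC(=O)O.[Br-:5]`. The step is a displacement of bromide by an amine of the same chain, which closes a ring.

Look at the reactant. N3 belongs to a five-membered ring and also carries a chain of four carbons, and the terminal carbon of that chain, C8, bears Br5. A carboxylic acid group stands on the ring carbon next to N3, and a second acid group is attached through a methylene link to the neighbouring ring carbon. In the product N3 and C8 are bonded, N3 bears a formal positive charge, and Br5 is a bromide ion. So N3-C8 forms and C8-Br5 breaks.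

From these structures the forecaster reasoned that turning two neutral ends into a cation and an anion would be costly. It argued that closing a five-membered ring should freeze only a few rotors. The forecaster thought that the neighbouring acid group would make N3 a slightly poorer nucleophile. The forecaster expected the acid hydroxyl hydrogens to help considerably with the departing bromide, though the reactant could form internal contacts of the same kind. It concluded that the barrier should stand below that of an unassisted case. For the geometry, the forecaster reasoned that the cost of separating charge should make the transition state late. It pictured C8-Br5 strongly stretched and N3-C8 fairly short there.

Now the calculation. Both energies and geometries are those of a neural network potential, OrbMol v2. Gas-phase free energy (low modes after Grimme, at 298 K and 1 atm) is meant, measured from the minimum at the start of the path, except where stated.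

The height comes now: the calculation gives a 25.9 kcal/mol barrier. The blind forecast of 21.0 kcal/mol for the barrier came out 4.9 kcal/mol too low. The step itself comes out with a -2.1 kcal/mol reaction energy, from start to end of the path, where the products lie together as an ion pair. The path was traced from a single initial conformer.

The bonds themselves come next. GFN2-xTB supplied the bond orders, of Wiberg's kind. The calculation assigns a bond order of 0.36 for N3-C8 at the saddle point, beside a bond order of 0.52 for C8-Br5.

Now the lengths of the bond being lost. The optimised structures have C8-Br5 measuring 1.95 Å at the start of the path and C8-Br5 measuring 2.53 Å at the saddle. The guess of 2.50 Å for C8-Br5 turned out 0.03 Å too short.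

Turning to the new bond, the computed geometries have N3-C8 at 1.51 Å at the path's product end and N3-C8 measuring 1.97 Å at the transition state. The forecast of 2.05 Å for N3-C8 ended up 0.08 Å too long. The potential was fitted to ωB97M-V/def2-TZVPD.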